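In `COCN=[C:4]=[N:2]C.[O:3]=[CH:8][OH:7]>>COC/N=[C:4](/[NH:2]C)[O:3][CH:8]=[O:7]`, the bonds N2-H7 and C4-O3 have to form and the bond O7-H7 has to break. The step drawn here, read from left to right, is an addition of a carboxylic acid to a carbodiimide over a ring of six, giving the O-acylisourea. Partner A is `C[N:2]=[C:4]=NCOC`, which bears N2 and C4, and partner B is `[O:3]=[CH:8][OH:7]`, which bears O3, H7, O7 and C8. In partner A, C4 stands between two nitrogen atoms and holds a double bond to each; N2 carries a methyl group and the other nitrogen carries a methoxymethyl group. In partner B, C8 carries one hydrogen atom, a double bond to O3 and a single bond to O7, and O7 holds H7. The product has the two oxygen atoms in exchanged roles: O3-C8 drops to a single bond, C8-O7 rises to a double bond, and N2-C4 drops to a single bond, while the double bond from C4 to the other nitrogen stays. H7 thus has to travel from O7 to N2 while O3 reaches C4. Two questions arise from this drawing. Does H7 move across in advance of the closing of C4-O3, or do all three bonds change in one event? And which partner gives electrons to the other?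

The transition state, a saddle point with a single imaginary frequency of 447i cm-1, has N2-H7 at 1.14 Å and C4-O3 at 2.12 Å and O7-H7 at 1.39 Å at the transition state. The ends of the path serve as reference: the calculation places O7-H7 measuring 1.00 Å at the reactant end of the path, N2-H7 measuring 1.02 Å at the product end of the path and C4-O3 measuring 1.42 Å. Bond orders are Wiberg bond orders in the IAO basis and charges are IAO charges, at B3LYP-D3(BJ)/def2-SVP. How far has each bond come at the transition state? O7-H7 has made 64% of its change in bond order at the transition state, and N2-H7 has made 63% of its change in bond order. For the new bond at C4, C4-O3 has made 24% of its change in bond order. Along the path C4-O3 lags behind O7-H7, and along the path O7-H7 and N2-H7 change together. Along the path the bonds change in one stage. On average the three forming and breaking bonds stand at 50% of their change in bond order at the transition state, and the transition state is central.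

On the flow of electrons, partner A has given up 0.25 e of charge at the transition state, and partner B has taken up 0.25 e of charge at the transition state. In the frontier orbitals, the gap from the HOMO of partner A to the LUMO of partner B at B3LYP-D3(BJ)/def2-SVP, 6.7 eV, is smaller than the gap from the HOMO of partner B to the LUMO of partner A at B3LYP-D3(BJ)/def2-SVP, 8.8 eV.

Energies come next. The level is ωB97M-V/def2-TZVP//B3LYP-D3(BJ)/def2-SVP in the gas phase, the energies are given in electronic energy and a barrier is counted from the complex of the two partners, unless something else is named. What does it cost to bend each partner into its shape at the transition state? The electronic distortion energy of partner B at B3LYP-D3(BJ)/def2-SVP in the gas phase, 45.1 kcal/mol, is larger than that of partner A, 15.9 kcal/mol. Opposite these costs stands an electronic interaction energy of -60.4 kcal/mol between the two distorted partners at the transition state at B3LYP-D3(BJ)/def2-SVP in the gas phase. How high is the barrier then? The calculation gives a 17.0 kcal/mol barrier at ωB97M-V/def2-TZVP//B3LYP-D3(BJ)/def2-SVP in the gas phase, in electronic energy, above the complex of the two partners. And where does the step end? The path closes with a reaction energy of -7.5 kcal/mol at ωB97M-V/def2-TZVP//B3LYP-D3(BJ)/def2-SVP in the gas phase, in electronic energy, between the minima at the two ends of the path.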